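The forecaster's first thought was that this should be a shift inside a tight ring. I keep that in mind and read the structures myself.

The reactant is `[H]/N=[CH:8]/[NH:1][C:6](=C)[O:2]C`. N1 is bonded to C8 and to C6. C6 bears the methoxy oxygen O2. The products are `[H]/N=[CH:8]/[O:2]C` and `C=[C:6]=[NH:1]`. So C8-O2 forms. N1-C8 breaks. C6-O2 breaks. The reacting atoms N1, C8, O2 and C6 make a ring of four atoms at the saddle point. One molecule on the left, two on the right.

Now the forecaster's reasoning, kept short. The forecaster reasoned that the lone pair on N1 would push toward C6. It reasoned that C8 would pull the oxygen over. The forecaster argued that overlap in so small a ring would be poor, and that the loss of conjugation in the products would add to the cost. It thought that the nitrogen lone pair and the polar bonds to oxygen would soften this cost. On the geometry, the forecaster pictured the oxygen roughly equally distant from its two carbons. It expected the breaking at C6 to be a bit further on than the making at C8, so the old bond was guessed a little shorter than the new one. The forecaster concluded that a saddle point with two such alike partial bonds should be called central.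

I go to the geometry. The calculation gives lengths of 1.61 Å for C8-O2 and 1.97 Å for N1-C8 and 1.50 Å for C6-O2 at the transition state. That is the still picture I have to work with.

Next I ask how much bonding sits in each contact. A word on definitions: bond orders are Wiberg bond orders in the IAO basis and charges are IAO charges, at B3LYP-D3(BJ)/def2-SVP on the data set's geometries. The calculation gives C8-O2 with a bond order of 0.64 at the transition state, N1-C8 with a bond order of 0.38 and C6-O2 with a bond order of 0.77. The fourth side of the ring is N1-C6 with a bond order of 1.37. On how far each has come: C8-O2 stands at 57% of its change in bond order, and N1-C8 stands at 67% of its change in bond order. For the old bond to oxygen, C6-O2 stands at 26% of its change in bond order. So the forecaster's guess that the breaking at C6 would be a bit further on than the making at C8 does not hold. I compare the two breaking bonds: N1-C8 is further along than C6-O2 at the transition state. Over the set, the three forming and breaking bonds have made 50% of their change in bond order on average at the transition state. The calculation also gives a synchronicity of 0.76 at the transition state.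

Where does the charge sit? The calculation puts N1 with a charge of -0.54 e at the transition state and O2 with a charge of -0.19 e. The two carbons come out as C8 with a charge of 0.23 e and C6 with a charge of 0.29 e.

Now I need energies, and a convention for them: the level is B3LYP-D3/TZVP in the gas phase and the energies are given in electronic energy, unless something else is named; a barrier is counted from the reactant as the data set optimised it on its own. The energies are the RGD1 data set's own, at B3LYP-D3/TZVP; the set assigned the saddle point to this reaction with a trained classifier and reports no path followed from it at a DFT level; bond orders and charges are ours, at B3LYP-D3(BJ)/def2-SVP on the data set's geometries. The calculation gives a barrier of 74.0 kcal/mol in electronic energy at B3LYP-D3/TZVP in the gas phase (above the reactant as the data set optimised it on its own). For the balance of the two sides it gives a reaction energy of 23.1 kcal/mol in electronic energy at B3LYP-D3/TZVP in the gas phase (between the molecules of the two sides, each as the data set optimised it on its own). For the way back it gives a reverse barrier of 50.9 kcal/mol in electronic energy at B3LYP-D3/TZVP in the gas phase (above the separate products, each as the data set optimised it on its own).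

I take the guesses one by one. On the height: the blind forecast of 42.0 kcal/mol for the barrier in electronic energy at B3LYP-D3/TZVP in the gas phase (above the reactant as the data set optimised it on its own) came out 32.0 kcal/mol too low. On the new bond to oxygen: the blind forecast of 2.05 Å for C8-O2 at the transition state came out 0.44 Å too long. On the old bond to oxygen: the forecast of 1.95 Å for C6-O2 came out 0.45 Å too long. On the look of the saddle point: the blind forecast that the transition state would be central holds: the transition state is central.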